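Starting from the groups around the reacting atoms, as drawn: `C[N:2]1[C:7](=[O:8])[C:5](=O)[C:6](Cl)=[C:1]1C(=O)C(F)(F)F>>C/[N:2]=[C:1](\C(=O)C(F)(F)F)[C:6](Cl)=[C:5]=O.[C-:7]#[O+:8]`. The step drawn here, read from left to right, is a loss of carbon monoxide from a pyrrole-2,3-dione to an imidoylketene.

The left side is one molecule, a five-membered ring of one nitrogen and four carbons, with two carbonyl groups side by side in it. Going round it: N2 carries a methyl group and is bonded to C7 and C1. C7 is a carbonyl carbon, double-bonded to O8, and its other ring neighbour is C5. C5 is the other carbonyl carbon, with an oxygen of its own, and is bonded to C6. C6 carries the chlorine and is double-bonded to C1. C1 carries the trifluoroacetyl group, a carbonyl with a trifluoromethyl group on it, and is bonded back to N2.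

The right side is two molecules. One is the open-chain imidoylketene `C/[N:2]=[C:1](\C(=O)C(F)(F)F)[C:6](Cl)=[C:5]=O`. The other is carbon monoxide, `[C-:7]#[O+:8]`, made of C7 and O8. Two bonds break, N2-C7 and C7-C5, and these are the two bonds that held C7 in the ring. No bond forms between atoms that were apart on the left. N2-C1 rises to a double bond. C5-C6 rises to a double bond, which gives the ketene chain of C6, C5 and the oxygen on C5. C6-C1 drops to a single bond, the link between that chain and the carbon-nitrogen double bond. C7-O8 is double on the left and triple on the right, with a formal minus charge on C7 and a formal plus charge on O8.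

Each reaction energy is taken between the separate, relaxed molecules of the two sides; electronic energies in the gas phase are used throughout; both levels are run on one set of geometries, from B3LYP-D3(BJ)/def2-SVP. The reaction energy of this step is 43.7 kcal/mol at B3LYP-D3(BJ)/def2-SVP, 34.4 kcal/mol at B3LYP-D3(BJ)/def2-TZVP, a shift of -9.3 kcal/mol. Within the class, over 226 counted steps, the median shift is -9.1 kcal/mol, with eight of ten between -9.6 kcal/mol and -8.5 kcal/mol; this step, one of those counted, lies inside that span. For a further step of this class, take 9.1 kcal/mol off its reaction energy at B3LYP-D3(BJ)/def2-SVP to estimate the one at B3LYP-D3(BJ)/def2-TZVP; the margin is 0.6 kcal/mol, that span's farthest reach from its median; that margin is on the change of level alone. For this step the rule yields 43.7 kcal/mol less 9.1 kcal/mol, that is 34.6 kcal/mol; the value computed at B3LYP-D3(BJ)/def2-TZVP is 34.4 kcal/mol, 0.2 kcal/mol away, inside the margin.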